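`C/[C:4](=[N:9]\c1ccc(Cl)cc1)[O:3][c:7]1ccccc1`

A: C4 carries a methyl group, a double bond to N9 and a single bond to O3. O3 holds a phenyl ring through C7, and N9 holds a chlorophenyl ring with the chlorine para to N9. The drawing is `C/[C:4](=[N:9]\c1ccc(Cl)cc1)[O:3][c:7]1ccccc1>>C[C:4]([N:9](c1ccc(Cl)cc1)[c:7]1ccccc1)=[O:3]`.

B: And the bonds that change?

A: C7-N9 forms and C7-O3 breaks, so the phenyl ring moves from O3 to N9. O3-C4 rises to a double bond and C4-N9 drops to a single bond. As drawn, from left to right, this step is a Chapman rearrangement.

B: What would one expect from the structures alone?

A: The forecaster reasoned that N9 would attack C7 with its lone pair while O3 left. N9 and O3 both sit on C4. The forecaster inferred that the attack would have to pass through a cyclic arrangement of C4, N9, C7 and O3. It reasoned that this arrangement and the disturbed phenyl ring at C7 would both add to the barrier.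

B: And N9 as a nucleophile?

A: The forecaster judged it weak, and it thought that the chlorine on its ring would add a little more to the barrier.

B: How should the bonds move, then?

A: The forecaster expected C7-N9 to be well formed before C7-O3 had lengthened much. It pictured two stages over one saddle point: addition at C7 and then loss of O3. It reasoned that the geometric demands would keep that saddle point central.

B: Now the calculation. Which atoms do we watch?

A: Look at C7-N9 and C7-O3, the two changing bonds at C7. The level is B3LYP-D3(BJ)/def2-SVP in the gas phase and the energies are given in electronic energy, unless something else is named; a barrier is counted from the minimum at the reactant end of the path. The charges are IAO charges and the bond orders are of Wiberg's kind, in the IAO basis.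

B: Where do C7-N9 and C7-O3 stand at the opening point?

A: 2% into the stretch of the path in which the bonds change, the electronic energy at B3LYP-D3(BJ)/def2-SVP in the gas phase stands at 20.4 kcal/mol above the minimum at the reactant end of the path; C7-N9 is 2.23 Å long (bond order 0.06), C7-O3 is 1.44 Å long (0.92).

B: How high is the climb?

A: The climb comes out as a 42.0 kcal/mol barrier in electronic energy above the minimum at the reactant end of the path at B3LYP-D3(BJ)/def2-SVP in the gas phase. Beside it stands a 43.4 kcal/mol barrier in electronic energy above the minimum at the reactant end of the path at ωB97M-V/def2-TZVP//B3LYP-D3(BJ)/def2-SVP in the gas phase. On the height, the blind forecast of 38.0 kcal/mol for the barrier in electronic energy above the minimum at the reactant end of the path at B3LYP-D3(BJ)/def2-SVP in the gas phase was 4.0 kcal/mol too low.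

B: Where does the transition state lie?

A: The transition state lies at 44% of the stretch of the path in which the bonds change. The blind forecast that the transition state would be central holds: judged by how far the bond changes have come, the transition state is central.

B: Do C7-N9 and C7-O3 change together or one after the other?

A: C7-N9 reaches half of its change at 46% of the stretch of the path in which the bonds change, and C7-O3 reaches half of its change at 46% of that stretch. The blind forecast that C7-N9 would change before C7-O3 along the path stays open: the calculation does not settle it. For the shape of the path, the forecast that the path would run in two stages does not hold: along the path the bonds change in one stage.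

B: And C7-N9 and C7-O3 just past the saddle point?

A: 51% into the stretch of the path in which the bonds change, the electronic energy at B3LYP-D3(BJ)/def2-SVP in the gas phase stands at 40.6 kcal/mol above the minimum at the reactant end of the path; C7-N9 is 1.81 Å long (bond order 0.60), C7-O3 is 1.83 Å long (0.41). The point at 51% of that stretch is not the path's end: its energy stands 56.1 kcal/mol above the minimum at the product end of the path. The calculation gives a reaction energy in electronic energy between the minima at the two ends of the path at B3LYP-D3(BJ)/def2-SVP in the gas phase that comes to -15.5 kcal/mol.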